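At the reactant end of the path, every bond stands as drawn on the left of this scheme: `c1ccc([N+:7](=[CH2:4])[O-:8])cc1.C/[CH:3]=[CH:6]/C=O>>C[C@@H:3]1[CH2:4][N:7](c2ccccc2)[O:8][C@H:6]1C=O`. The step drawn here, read from left to right, is a 1,3-dipolar cycloaddition of a nitrone to an alkene. In the left-hand molecule, N7 carries the phenyl ring and a formal positive charge; it is double-bonded to the methylene carbon C4 and singly bonded to O8, which holds the formal negative charge. In the other molecule, C3 and C6 share a double bond; C3 carries a methyl group and C6 a formyl group. Two bonds form, C4-C3 and O8-C6, and they close a ring of five atoms: C3, C4, N7, O8 and C6. C4-N7 drops to a single bond, and C3-C6 drops to a single bond. In the ring as drawn, N7 keeps the phenyl ring, C3 the methyl group and C6 the formyl group.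

What follows is electronic energy at B3LYP-D3(BJ)/def2-SVP in the gas phase, with each barrier counted from the complex of the two partners, wherever nothing else is named. Bond orders are Wiberg bond orders in the IAO basis. For the pairs C4-C3 and O8-C6, the point at 1% of the stretch of the path in which the bonds change has an electronic energy at B3LYP-D3(BJ)/def2-SVP in the gas phase of 3.0 kcal/mol above the complex of the two partners, with 2.68 Å for C4-C3 (bond order 0.08), 2.64 Å for O8-C6 (0.04).

Where along the path does the transition state lie? 39% of the stretch of the path in which the bonds change lies before the transition state. How high does the path stand there? The calculation finds a barrier that comes to 9.1 kcal/mol above the complex of the two partners, in electronic energy at B3LYP-D3(BJ)/def2-SVP in the gas phase. The same transition state has a barrier that comes to 14.5 kcal/mol above the complex of the two partners, in electronic energy at ωB97M-V/def2-TZVP//B3LYP-D3(BJ)/def2-SVP in the gas phase. Its shape is endo, with formyl as the reference group on the alkene pointing to the side of the dipole's middle atom, and s-cis, with the oxygen of the carbonyl group on C6 on the same side of its bond to C6 as the double bond C3-C6.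

Which of the two new bonds has come further at the transition state? At the transition state, O8-C6 is less advanced than C4-C3. Is this transition state early or late? Early or late is judged here by the bond orders: on average the two forming bonds have come 34% of their way at the transition state (early under 40%, late over 60%), which makes it early; the place on the way, in per cent of the stretch, is a second measure. Do C4-C3 and O8-C6 change together or one after the other? Along the path O8-C6 lags behind C4-C3. At what place in the stretch does each new bond reach the middle of its change? C4-C3 has made half of its change by 40% of the stretch of the path in which the bonds change, and O8-C6 has made half of its change by 70% of that stretch. Along the path the bonds change in one stage.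

Again for the pairs C4-C3 and O8-C6, the point at 98% of the stretch of the path in which the bonds change has an electronic energy at B3LYP-D3(BJ)/def2-SVP in the gas phase of 13.5 kcal/mol below the complex of the two partners, with 1.56 Å for C4-C3 (bond order 0.96), 1.58 Å for O8-C6 (0.83). At 98% of that stretch the path is not yet at its end: the energy there lies 8.6 kcal/mol above the minimum at the product end of the path. The calculation gives a reaction energy of -22.1 kcal/mol between the minima at the two ends of the path, in electronic energy at B3LYP-D3(BJ)/def2-SVP in the gas phase.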